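`CC(C)(C)c1ccc(-[c:4]2[n:5][s:9][c:7](=O)[o:8]2)s1`

A: Start with the drawing. C4 carries a thiophene ring, and that ring bears a tert-butyl group. C4 is also bonded to N5 and O8. C7 carries a carbonyl oxygen and is bonded to O8 and S9, and S9 is bonded to N5.

B: So the heterocycle is a five-membered ring. What does it become?

A: As drawn, the step is `CC(C)(C)c1ccc(-[c:4]2[n:5][s:9][c:7](=O)[o:8]2)s1>>CC(C)(C)c1ccc([C:4]#[N+:5][S-:9])s1.O=[C:7]=[O:8]`.

B: As drawn, from left to right, this step is a loss of carbon dioxide from a 1,3,4-oxathiazol-2-one to a nitrile sulfide.

A: C4-O8 breaks and S9-C7 breaks. C7 leaves with O8 and the carbonyl oxygen as carbon dioxide, while C4, N5 and S9 stay on the thiophene ring.

B: What would one expect from the structures alone?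

A: The forecaster expected S9-C7 to be the weaker bond, since sulfur should form long bonds to a carbonyl carbon. It reasoned that conjugation with N5 and the carbonyl would stiffen C4-O8. S9-C7 would then stretch first, and C4-O8 would lag and release as carbon dioxide departs.

B: And the shape of the path?

A: The forecaster pictured one transition state with no intermediate. It concluded that the path would run in one stage.

B: Its position?

A: The forecaster expected a central transition state, since both bonds should be stretched there and the products should lie near or above the reactant in energy.

B: And the height?

A: The cost of breaking two ring bonds while building a high-energy dipolar fragment should dominate the barrier.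

B: Then to the calculation.

A: The level is B3LYP-D3(BJ)/def2-SVP in the gas phase and the energies are given in electronic energy, unless something else is named; a barrier is counted from the minimum at the reactant end of the path. Bond orders are Wiberg bond orders in the IAO basis and charges are IAO charges.

B: Where do C4-O8 and S9-C7 stand partway up the climb?

A: At 26% of the stretch of the path in which the bonds change the electronic energy at B3LYP-D3(BJ)/def2-SVP in the gas phase is 26.0 kcal/mol above the minimum at the reactant end of the path, with C4-O8 at 1.78 Å (bond order 0.61), S9-C7 at 2.00 Å (0.78).

B: Where does the transition state lie?

A: The transition state comes at 48% of the stretch of the path in which the bonds change. The blind forecast that the transition state would be central does not hold: the two breaking bonds have made 61% of their change in bond order at the transition state, on average: by that measure (under 40% early, over 60% late) it is late; where it lies on the way, in per cent of the stretch, is another measure.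

B: Do the two bonds change together or one after the other?

A: The blind forecast that S9-C7 would change before C4-O8 along the path does not hold: along the path S9-C7 lags behind C4-O8. In the calculation, C4-O8 is half changed at 32% of the stretch of the path in which the bonds change, and S9-C7 is half changed at 49% of that stretch.

B: And at the saddle itself?

A: C4-O8 is further along than S9-C7 at the transition state.

B: How many stages does the path have?

A: The blind forecast that the path would run in one stage holds: along the path the bonds change in one stage.

B: How high is the transition state?

A: The calculation gives a barrier of 41.4 kcal/mol in electronic energy above the minimum at the reactant end of the path at ωB97M-V/def2-TZVP//B3LYP-D3(BJ)/def2-SVP in the gas phase. On the energies of the path itself, the figure is a barrier of 33.5 kcal/mol in electronic energy above the minimum at the reactant end of the path at B3LYP-D3(BJ)/def2-SVP in the gas phase. The blind forecast of 33.0 kcal/mol for the barrier in electronic energy above the minimum at the reactant end of the path at B3LYP-D3(BJ)/def2-SVP in the gas phase came out 0.5 kcal/mol too low, which counts as a hit.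

B: What do C4-O8 and S9-C7 look like beyond the transition state?

A: At 74% of the stretch of the path in which the bonds change the electronic energy at B3LYP-D3(BJ)/def2-SVP in the gas phase is 27.4 kcal/mol above the minimum at the reactant end of the path, with C4-O8 at 2.30 Å (bond order 0.07), S9-C7 at 2.44 Å (0.26). At 74% of that stretch the path is not yet at its end: the energy there lies 19.6 kcal/mol above the minimum at the product end of the path. The step carries a 7.8 kcal/mol reaction energy in electronic energy between the minima at the two ends of the path at B3LYP-D3(BJ)/def2-SVP in the gas phase. On the same geometries the more reliable ωB97M-V/def2-TZVP gives this step a reaction energy of +17.6 kcal/mol.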